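What can I read off this step from its drawing alone, atom by atom?

Start with the drawing and with what stands on each reacting atom: `COc1ccc([C:8]#[N+:6][CH2-:5])cc1.FC(F)(F)C[C:3]#[CH:7]>>COc1ccc([C:8]2=[N:6][CH2:5][C:3](CC(F)(F)F)=[CH:7]2)cc1`. As drawn, from left to right, this step is a 1,3-dipolar cycloaddition of a nitrile ylide to an alkyne.

On the left, the ylide is built on a chain of three heavy atoms, C8, N6 and C5. C8 bears a benzene ring with a methoxy group in the para position, and C8 shares a triple bond with N6. N6 carries a formal positive charge. C5 is a methylene end with two hydrogens and a formal negative charge, and it is singly bonded to N6. The alkyne beside it is a terminal one. Its end carbon, C7, bears one hydrogen. C3, the other alkyne carbon, bears a methylene group, and that methylene group bears a trifluoromethyl group.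

On the right stands one neutral molecule, and it holds a five-membered ring of four carbons and one nitrogen, attached to the benzene ring. Two bonds are new. C8-C7 forms, joining the aryl-bearing end of the ylide to the hydrogen-bearing end of the alkyne. C5-C3 forms, joining the methylene end of the ylide to the substituted end of the alkyne. No bond is gone from the drawing altogether; two triple bonds lose one bond each. C7-C3 is a triple bond on the left and a double bond on the right. The carbon-nitrogen triple bond of the ylide is likewise a double bond in the ring, and both formal charges are gone.

One set of geometries, optimised at B3LYP-D3(BJ)/def2-SVP, serves both levels; each reaction energy is taken between the separate, relaxed molecules of the two sides; the energies are electronic, in the gas phase. For this step the calculation gives a reaction energy of -92.4 kcal/mol at M06-2X/def2-TZVP and of -97.3 kcal/mol at ωB97M-V/def2-TZVP; that is a shift of -4.9 kcal/mol. Within the class, over 296 counted steps, the shift has its median at -4.8 kcal/mol; -5.7 kcal/mol to -4.2 kcal/mol holds eight of ten; among those counted, this step lies inside that span. As to a further step of the class, take 4.8 kcal/mol off the value at M06-2X/def2-TZVP, and the result estimates that step's reaction energy at ωB97M-V/def2-TZVP, give or take 0.9 kcal/mol, that span's farthest reach from its median; the margin is on the shift between the two levels alone, not on how accurate either level is. Worked on this step, -92.4 kcal/mol less 4.8 kcal/mol makes -97.2 kcal/mol, against -97.3 kcal/mol at ωB97M-V/def2-TZVP, 0.1 kcal/mol away, inside the margin.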